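`[Rh+2:6]<-1<-2<-3<-4(<-[n:3]5c(nccc5-c5[cH:4]c6OCCOc6cc5)NC(=O)c5ccc(C)cc5)([O:1]C(=[O:2])C)<-[cH]5[cH]1[cH-]4[cH]2[cH]53`

Next to Rh6 sit the groups that frame this step, and N3 of the pyrimidine is among them, with the aryl ring that carries C4 attached to the carbon beside N3: `[Rh+2:6]<-1<-2<-3<-4(<-[n:3]5c(nccc5-c5[cH:4]c6OCCOc6cc5)NC(=O)c5ccc(C)cc5)([O:1]C(=[O:2])C)<-[cH]5[cH]1[cH-]4[cH]2[cH]53>>[Rh+2:6]<-1<-2<-3<-4<-5([c:4]6c7OCCOc7ccc6-c6ccnc([n:3]16)NC(c1ccc(C)cc1)=O)(<-[cH]1[cH]5[cH]2[cH]4[cH-]31)<-[O:1]=C([OH:2])C`

The ligands on Rh6 at the start include cyclopentadienyl and acetate. The carbon on the other side of N3 carries an amide with a methyl-substituted benzoyl group, and the carbon beside C4 carries an oxygen of a dioxane ring fused to the aryl ring. The change drawn is a metalation of an aromatic carbon by rhodium, with the proton passed to a bound carboxylate. It is not drawn, but at the start C4 is in contact with Rh6. By the drawing, Rh6-C4 and H4-O2 form, and C4-H4 breaks. In the product form a metallacycle runs through Rh6, N3 and C4, and acetic acid sits on the metal. Opening the carboxylate chelate comes before this step and is not in the barrier. The geometries and energies were taken from a neural network potential named OrbMol v2.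

The forecast had the kind of step, the drawing and a short note on the start, and no number. It took the unsubstituted cyclopentadienyl ring to leave the cationic metal fairly electrophilic and little crowded, and it counted the metallacycle closed through N3 and C4 as favourable, with much of the cost of approach already paid. The remaining work, in its reading, lay in rotating the acetate, bringing O2 towards H4 and flattening the link between the two rings. The ring oxygen next to C4 was credited with strengthening the new metal-aryl bond and acidifying the hydrogen, though its crowding and repulsion were taken to offset part of that gain, and a hydrogen bond from the amide to the acetate was thought to stabilise the start and add to the barrier, because the acetate had to reorient. From these reasons it settled on a moderate barrier. The saddle point was pictured as the usual concerted, fairly central transfer, with Rh6-C4 almost complete, C4-H4 clearly stretched and the hydrogen still somewhat nearer carbon than oxygen. For the product it weighed a strong metal-aryl bond and a chelate against the loss of the anionic acetate donor to a weakly held neutral acid on O1, and it foresaw a step about thermoneutral, perhaps slightly uphill.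

OrbMol v2 was fitted to ωB97M-V/def2-TZVPD; a small network taught at this level on like steps corrected the electronic energies. The complex holds a single positive charge in all, and the counterion was left out. Barriers count from the starting minimum, as gas-phase electronic energy. The step passes over a saddle point 5.0 kcal/mol above the start. The barrier belongs to one starting conformer. For the barrier the forecast stood at 13.0 kcal/mol, 8.0 kcal/mol too high. The step ends 12.2 kcal/mol below its start, and the product form then faces a return barrier of 17.2 kcal/mol. The guess for end minus start, 1.0 kcal/mol, proved 13.2 kcal/mol too high. Electronic energies include no zero-point energy, while a hydrogen moves in this step.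

The geometry of the transfer follows the three bonds of the drawing. Rh6-C4 runs from 2.47 Å through 2.20 Å at the transition state to 2.04 Å. For Rh6-C4 at the saddle the forecast came to 2.19 Å, 0.01 Å too short. In the reactant form C4-H4 is 1.09 Å, at the saddle point 1.28 Å. The guess for C4-H4 at the saddle point, 1.36 Å, turned out 0.08 Å too long. At the saddle point H4-O2 is 1.38 Å, in the product form 0.98 Å, and the angle C4-H4-O2 is 167° in the transition state. The carboxylate stays on Rh6 through O1 across the step. Rh6-O1 passes from 2.03 Å through 2.07 Å at the saddle to 2.15 Å, and the angle O1-Rh6-C4 measures 100° in the transition state. The pyrimidine holds its place on the metal throughout. Rh6-N3 is 2.14 Å at all three points, and the angle N3-Rh6-C4 is 77° at the saddle and 79° in the product form.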